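Here is the step I am looking at, `CC[C:9]#[N+:8][CH2-:4].C1COC([C:6]#[N:1])O1>>CC[C:9]1=[N:8][CH2:4][N:1]=[C:6]1C1OCCO1`: how far along its path does the saddle point lie, and where does that stand among steps of its kind?

Two bonds have to be made, C9-C6 and C4-N1, and the drawn structures mark none as broken. C9-C6 joins two carbon atoms that each stand on a triple bond, and C4-N1 joins a methylene carbon of one molecule to the terminal nitrogen of the other. The step drawn here, read from left to right, is a 1,3-dipolar cycloaddition of a nitrile ylide to a nitrile.

Take the two molecules one at a time. The ylide, `[CH2-:4][N+:8]#[C:9]CC`, offers a chain of three reacting atoms: C9, N8 and C4. Its middle atom, N8, carries the formal positive charge and is triply bonded to C9. The end atom C4 is a methylene carbon with two hydrogens and the formal negative charge, and it is drawn with a single bond to N8. C9 carries an ethyl group.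

The nitrile, `[N:1]#[C:6]C1OCCO1`, offers two reacting atoms, C6 and N1, joined by the triple bond of its cyano group. N1 is terminal and bears no substituent. C6 is bonded to a ring carbon that holds one hydrogen and two oxygen atoms. That ring has five members: two oxygen atoms, two methylene groups and the carbon that holds the cyano group.

Now read the product, `CC[C:9]1=[N:8][CH2:4][N:1]=[C:6]1C1OCCO1`. The atoms C9, N8, C4, N1 and C6 make up one new ring, and the molecule is neutral as drawn. C6-N1 is drawn there as a double bond, and a second double bond of the ring runs from C9 to N8. C4 stands between the two ring nitrogens, with a single bond to each. The ethyl group stays on C9 and the ring with the two oxygen atoms stays on C6, so each end of the new bond C9-C6 carries one substituent. C4 keeps its two hydrogens, and N1 has no substituent beyond the ring.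

A bond's progress is the share made of its change in Wiberg bond order from end to end of the path; the energies, electronic, in the gas phase, at B3LYP-D3(BJ)/def2-SVP, count from the complex of the two partners. 7.5 kcal/mol up to the saddle point, -58.2 kcal/mol from end to end of the path. The saddle point in numbers: C9-C6 2.18 Å (bond order 0.29) and C4-N1 2.57 Å (bond order 0.18). The 37 steps of its class, computed alike, have a median of 23% for how far the two forming bonds have come at the saddle point, and eight of ten lie between 18% and 24%; here it is 22% on the mean: this step lies inside that span. These steps split at their median reaction energy, -58.2 kcal/mol: the more downhill half has its saddle points at a median of 22%, the other half at 24%: in this class the bonds have come less far at the saddle points of the more downhill steps; this step is of the more downhill half. Three classes computed alike, in the order of their median reaction energies, each with that median and with the median of how far the bonds have come at its saddle points: this step's class, 37 steps: -58.2 kcal/mol, 23%; a [3,3]-sigmatropic rearrangement of an allylic imidate to an amide (the Overman type), 221 steps: -20.4 kcal/mol, 44%; a Cope rearrangement, 509 steps: -2.0 kcal/mol, 49%. Eight of ten or more of the steps of this step's class keep within 5 points of its median; allow for as much on a next step of the class; less far the more downhill that next step is.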